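`CO[c:9]1o[cH:2][cH:4][cH:6]1.NC(=O)[CH:1]=[CH2:7]`

Six atoms carry every change of this step: C9, C6, C4 and C2 of `CO[c:9]1o[cH:2][cH:4][cH:6]1`, and C1 and C7 of `NC(=O)[CH:1]=[CH2:7]`. At the saddle point these reacting atoms form a ring of six, in an endo arrangement.

What does the drawing ask of each bond? C9-C7 forms and C2-C1 forms. C9-C6 drops to a single bond, C4-C2 drops to a single bond, and C7-C1 drops to a single bond. C6-C4 rises to a double bond. C9 bears the methoxy group, C1 bears the amide group, and the ring oxygen links C9 to C2 in both the starting furan and in the product `CO[C@]12C=C[C@H](O1)[C@@H](C(N)=O)C2`.

How high does the saddle point lie, and how does that height differ from level to level? A convention comes ahead of any energy: the level is B3LYP-D3(BJ)/def2-SVP in the gas phase and the energies are given in electronic energy, unless something else is named; a barrier is counted from the separated molecules. The saddle point and the minima on both sides were optimised at this level, and every other level enters as a single point on those structures.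

What does the geometry's own level find? The calculation gives a barrier of 14.3 kcal/mol in electronic energy above the separated molecules at B3LYP-D3(BJ)/def2-SVP in the gas phase. For the product side it finds a reaction energy in electronic energy between the separate, relaxed molecules of the two sides at B3LYP-D3(BJ)/def2-SVP in the gas phase that comes to -13.6 kcal/mol.

What follows when the basis set alone is exchanged? The single points yield a barrier of 18.2 kcal/mol in electronic energy above the separated molecules at B3LYP-D3(BJ)/def2-TZVP//B3LYP-D3(BJ)/def2-SVP in the gas phase. As for the shift, going from B3LYP-D3(BJ)/def2-SVP to B3LYP-D3(BJ)/def2-TZVP//B3LYP-D3(BJ)/def2-SVP, in electronic energy in the gas phase, raises the barrier, counted from the separated molecules, by 4.0 kcal/mol. The accompanying result is a reaction energy in electronic energy between the separate, relaxed molecules of the two sides at B3LYP-D3(BJ)/def2-TZVP//B3LYP-D3(BJ)/def2-SVP in the gas phase that comes to -8.6 kcal/mol.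

And the second level with that basis set? Here the computed value is a barrier of 18.0 kcal/mol in electronic energy above the separated molecules at ωB97M-V/def2-TZVP//B3LYP-D3(BJ)/def2-SVP in the gas phase. Against the geometry's own level, going from B3LYP-D3(BJ)/def2-SVP to ωB97M-V/def2-TZVP//B3LYP-D3(BJ)/def2-SVP, in electronic energy in the gas phase, raises the barrier, counted from the separated molecules, by 3.7 kcal/mol.

Two levels with another basis set remain. One of them returns a barrier of 22.2 kcal/mol in electronic energy above the separated molecules at B3LYP/6-31G(d)//B3LYP-D3(BJ)/def2-SVP in the gas phase. In this case going from B3LYP-D3(BJ)/def2-SVP to B3LYP/6-31G(d)//B3LYP-D3(BJ)/def2-SVP, in electronic energy in the gas phase, raises the barrier, counted from the separated molecules, by 8.0 kcal/mol. Its product side comes with a reaction energy in electronic energy between the separate, relaxed molecules of the two sides at B3LYP/6-31G(d)//B3LYP-D3(BJ)/def2-SVP in the gas phase that comes to -7.4 kcal/mol.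

What does the remaining level say of the same saddle point? It delivers a barrier of 14.1 kcal/mol in electronic energy above the separated molecules at M06-2X/6-31G(d)//B3LYP-D3(BJ)/def2-SVP in the gas phase, beside a reaction energy in electronic energy between the separate, relaxed molecules of the two sides at M06-2X/6-31G(d)//B3LYP-D3(BJ)/def2-SVP in the gas phase that comes to -20.3 kcal/mol. For the comparison with the starting level, going from B3LYP-D3(BJ)/def2-SVP to M06-2X/6-31G(d)//B3LYP-D3(BJ)/def2-SVP, in electronic energy in the gas phase, moves the barrier, counted from the separated molecules, by 0.1 kcal/mol, which counts as about the same. Outside that comparison, ωB97M-V/def2-TZVP, which benchmarks usually find more accurate, gives this step a reaction energy of -18.3 kcal/mol on the same geometries.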